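I start with what the forecaster could see. It had the two drawn structures, the list of bonds that change, the method and the medium. It had no energy, no length and no bond order from any calculation.

I read the same drawings. The reactant is `O=[C:2]1NC[C@@H:4]2[N:8]1[CH2:7]2`. Its five-membered ring is made of the carbonyl carbon C2, a nitrogen bearing hydrogen, a methylene, C4 and N8. A three-membered ring of C4, C7 and N8 shares the edge between C4 and N8 with it. The product is `O=[C:2]1NC[C@H:4]1[N:8]=[CH2:7]`. Here C2 sits in a four-membered ring, bonded to C4. N8 hangs outside that ring and carries a double bond to C7. I commit to the bookkeeping. C2-C4 forms. C4-C7 breaks. C2-N8 breaks. C7-N8 rises to a double bond. That is the whole event, as drawn.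

Now the forecast, step by step. The forecaster pictured the acyl carbon passing from nitrogen to carbon over the shared edge of the two rings. It reasoned that two sigma bonds would have to break in one event. It expected no electronic help worth naming from the neighbouring groups. The forecaster concluded that the barrier should sit where shifts of this kind with ring fragmentation would usually sit in its view. For the geometry, the forecaster expected a central saddle point. It thought C2-N8 would be stretched beyond bonding yet still interacting. It reasoned that C4-C7 should be stretched further still, since it judged that ring bond the weaker one, and that the growing imine would pull C7 toward N8.

I turn to the calculation. Geometry comes before energy. I take the bond from carbonyl carbon to nitrogen. The optimised reactant has C2-N8 measuring 1.45 Å at the reactant end of the path. The saddle point has C2-N8 measuring 2.08 Å at the transition state. On this distance, the forecast of 2.05 Å for C2-N8 is 0.03 Å shorter than the calculated value and counts as a hit.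

Next bond, the carbon-carbon bond of the small ring. The path starts with C4-C7 measuring 1.48 Å at the reactant end of the path. At the top I find C4-C7 measuring 1.55 Å at the transition state. The forecast of 2.15 Å for C4-C7 is 0.60 Å longer than the calculated value.

The new bond is left. The computed structure shows C2-C4 measuring 1.77 Å, and then C2-C4 measuring 1.57 Å at the product end of the path. The reacting atoms form a ring of four atoms at the saddle point.

How far has each bond come? I need a yardstick: by bond order is meant the Wiberg bond order in the IAO basis, by charge the IAO charge, at B3LYP-D3(BJ)/def2-SVP. With that in hand, C2-N8 has covered 78% of the way to its product bond order at the transition state. Then C2-C4 has covered 62% of the way to its product bond order. Then C4-C7 has covered 19% of the way to its product bond order. As for the sequence, along the path C2-N8 changes before C4-C7, and along the path C2-C4 changes before C4-C7. I also note a bond order of 1.21 for C7-N8 at the transition state. One averaged figure closes this part: on average the three forming and breaking bonds stand at 53% of their change in bond order. Where on the path does that place the top? The blind forecast that the transition state would be central holds: the saddle point is central.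

Energy is what remains. A convention before any value: energies are given in electronic energy at ωB97M-V/def2-TZVP//B3LYP-D3(BJ)/def2-SVP in the gas phase, unless something else is named, and a barrier is counted from the minimum at the reactant end of the path. Between the two ends, I get a reaction energy in electronic energy between the minima at the two ends of the path at ωB97M-V/def2-TZVP//B3LYP-D3(BJ)/def2-SVP in the gas phase that comes to 12.2 kcal/mol. The climb itself comes out as a barrier in electronic energy above the minimum at the reactant end of the path at ωB97M-V/def2-TZVP//B3LYP-D3(BJ)/def2-SVP in the gas phase that comes to 92.9 kcal/mol. For that height, the blind forecast of 48.0 kcal/mol for the barrier in electronic energy above the minimum at the reactant end of the path at ωB97M-V/def2-TZVP//B3LYP-D3(BJ)/def2-SVP in the gas phase lies 44.9 kcal/mol under the calculated value.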